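What sits on the atoms that have to react? In `Fc1ccc([N:4]=[N+:9]=[N-:8])cc1.C/[CH:2]=[CH:6]/CC#N>>C[C@@H:2]1[N:4](c2ccc(F)cc2)[N:9]=[N:8][C@H:6]1CC#N`, N4 bears the para-fluorophenyl ring, C2 bears a methyl group and C6 bears a cyanomethyl group. C2 and C6 are the two ends of the double bond. The new bonds are N4-C2 and N8-C6. The product holds a ring of five atoms.

The step drawn here, read from left to right, is a 1,3-dipolar cycloaddition of an azide to an alkene.

What could the structures alone promise? The forecaster reasoned that the methylene would insulate the cyano group from the double bond and that the alkene would stay unactivated. It reasoned that two substituents should put the barrier noticeably above that of an unsubstituted alkene. The forecaster expected that barrier to stay in the ordinary range for azides with plain alkenes. The forecaster judged that trading one pi bond and the cumulated pi system of the azide for two carbon-nitrogen sigma bonds and a ring should be clearly downhill. It expected a moderate release of energy and no large one.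

Before any barrier means anything, its terms must be named: the level is ωB97M-V/def2-TZVP//B3LYP-D3(BJ)/def2-SVP in the gas phase, the energies are given in electronic energy and a barrier is counted from the separated molecules, unless something else is named. How high is the saddle point on that count? The calculation gives a barrier of 19.5 kcal/mol in electronic energy above the separated molecules at ωB97M-V/def2-TZVP//B3LYP-D3(BJ)/def2-SVP in the gas phase. The blind forecast of 23.0 kcal/mol for the barrier in electronic energy above the separated molecules at ωB97M-V/def2-TZVP//B3LYP-D3(BJ)/def2-SVP in the gas phase came out 3.5 kcal/mol too high.

What happens once vibration enters? Zero-point energy brings a barrier of 20.5 kcal/mol in electronic energy with zero-point energy above the separated molecules at ωB97M-V/def2-TZVP//B3LYP-D3(BJ)/def2-SVP in the gas phase. The enthalpy of activation is the enthalpy of the transition state minus the enthalpy of the reactants, with zero-point and thermal vibrational energy counted in. For that quantity the calculation has a barrier of 20.1 kcal/mol in enthalpy above the separated molecules at ωB97M-V/def2-TZVP//B3LYP-D3(BJ)/def2-SVP in the gas phase.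

And free energy? The harmonic treatment comes to a barrier of 32.8 kcal/mol in free energy (harmonic, 1 atm) above the separated molecules at ωB97M-V/def2-TZVP//B3LYP-D3(BJ)/def2-SVP in the gas phase. Low modes after Grimme bring a barrier of 34.4 kcal/mol in free energy (low modes after Grimme, 1 atm) above the separated molecules at ωB97M-V/def2-TZVP//B3LYP-D3(BJ)/def2-SVP in the gas phase. A change of standard state leaves the harmonic treatment at a barrier of 30.9 kcal/mol in free energy (harmonic, 1 M) above the separated molecules at ωB97M-V/def2-TZVP//B3LYP-D3(BJ)/def2-SVP in the gas phase. With that same standard state, the low modes after Grimme come to a barrier of 32.5 kcal/mol in free energy (low modes after Grimme, 1 M) above the separated molecules at ωB97M-V/def2-TZVP//B3LYP-D3(BJ)/def2-SVP in the gas phase.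

From where is the climb counted? So far the zero has been the separated molecules. The two partners also form a complex at the reactant end of the path, and from that minimum the calculation finds a barrier of 25.0 kcal/mol in electronic energy above the complex of the two partners at ωB97M-V/def2-TZVP//B3LYP-D3(BJ)/def2-SVP in the gas phase. The free energy from there comes to a barrier of 27.1 kcal/mol in free energy (harmonic, 1 M) above the complex of the two partners at ωB97M-V/def2-TZVP//B3LYP-D3(BJ)/def2-SVP in the gas phase. How far apart do the two zeros lie? Counted from the complex of the two partners the barrier in electronic energy at B3LYP-D3(BJ)/def2-SVP in the gas phase is 7.0 kcal/mol higher than counted from the separated molecules. One caution: in a basis of this size each partner borrows the other's basis functions once the two are close, which lowers the complex and the transition state by a few kcal/mol against the separated molecules (basis-set superposition).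

Where does the step lead? The path ends with a reaction energy of -25.0 kcal/mol in electronic energy between the minima at the two ends of the path at ωB97M-V/def2-TZVP//B3LYP-D3(BJ)/def2-SVP in the gas phase. The starting geometries' own level shows a reaction energy of -21.0 kcal/mol in electronic energy between the minima at the two ends of the path at B3LYP-D3(BJ)/def2-SVP in the gas phase. The two sides stand at a reaction energy of -31.6 kcal/mol in electronic energy between the separate, relaxed molecules of the two sides at ωB97M-V/def2-TZVP//B3LYP-D3(BJ)/def2-SVP in the gas phase. The blind forecast of -26.0 kcal/mol for the reaction energy in electronic energy between the separate, relaxed molecules of the two sides at ωB97M-V/def2-TZVP//B3LYP-D3(BJ)/def2-SVP in the gas phase came out 5.6 kcal/mol too high.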